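The molecule on the page is `[H]/N=C1/C/C(=N/[H])C(C)O1`, and with labels on the atoms that matter it is `[H]/N=C1/C/[C:3](=[N:9]/[H])[O:7][CH:5]1C`. It is a ring of five atoms, four carbons and one oxygen, with every ring bond drawn single. Two of the ring carbons each carry a carbon-nitrogen double bond to a nitrogen outside the ring, and a methylene group sits between them. One of these two carbons is C3. Its imine nitrogen is N9, which bears H9, and its ring neighbours are the methylene carbon and O7. O7 is bonded on to C5, which carries a methyl group and Ha and is itself bonded to the unlabelled imine carbon. C3 and C5 are not bonded to each other; O7 is the atom between them. Nothing in the drawing carries a formal charge.

Labels run through the whole chain; which of several like atoms carries a label into the next step is our convention and no finding. From the first structure to the last, by the labels: O7-H9 is there at the end and was not at the start; C3-O7 and N9-H9 were there at the start and are not at the end; C3-Ha forms and breaks again on the way; C5-Ha breaks and forms again on the way.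

Which bonds have to change in each step, what molecule does each step give, and how high is each saddle point?

Take the first step by itself. In step 1 C3-Ha forms and C5-Ha and C3-O7 break. The atoms involved are C3, O7, C5 and Ha, and at the saddle point these reacting atoms form a ring of four atoms. The product is `[H]/N=C(/C/C=N/[H])C(C)=O`, with labels `[H]/N=C(/C/[CH:3]=[N:9]/[H])[C:5](C)=[O:7]`. In the product C3 and O7 are not bonded, and the molecule is drawn as an open chain. Ha stands on C3, and C3 has three neighbours: Ha, the methylene carbon and N9, to which it is double-bonded. That is an aldimine group at one tip of the chain. C5 keeps its methyl group and its bond to the unlabelled imine carbon and bears no hydrogen, and C5-O7 rises to a double bond: a methyl ketone next to an imine. N9 bears H9 on both sides of this step.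

How high is the saddle point between these two pictures? What is given here are electronic energies, without zero-point or thermal corrections, at B3LYP-D3/TZVP in the gas phase, and a barrier counts from the molecule before its step, optimised on its own. Bond orders and charges are ours, at B3LYP-D3(BJ)/def2-SVP on the RGD1 data set's geometries; the energies, at B3LYP-D3/TZVP, are the set's own; it tied each saddle point to its reaction by a trained classifier and reports no path followed from any of them at a DFT level. The data set lists step 2 in the opposite direction: there the side told here as the reactant is listed as the product, and the barrier told here is counted from the data set's own energies of the saddle point and of that side. The ring opening comes with a barrier of 82.5 kcal/mol for step 1. Beside it stands a reaction energy of 10.9 kcal/mol for step 1.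

What does the ring of reacting atoms look like in that picture? In the optimised structure the distances are 1.76 Å for C3-Ha and 1.26 Å for C5-Ha and 2.36 Å for C3-O7 at the saddle point of step 1. Bond orders say how much of each bond is there. The charges are IAO charges and the bond orders are of Wiberg's kind, in the IAO basis, at B3LYP-D3(BJ)/def2-SVP on the data set's geometries. On that scale the two bonds to Ha have a bond order of 0.20 for C3-Ha at the saddle point of step 1 and a bond order of 0.62 for C5-Ha. The two bonds to O7 come out with a bond order of 0.22 for C3-O7 and a bond order of 1.28 for C5-O7.

Now the second step, whose reactant is the open-chain ketone just drawn. In step 2 C5-Ha and O7-H9 form and C3-Ha and N9-H9 break. Six atoms take part, C3, Ha, C5, O7, H9 and N9, and at the saddle point the reacting atoms form a ring of six atoms. In the reactant Ha is on C3 and H9 is on N9, the two atoms of the aldimine group; C5 and O7 are the two atoms of the ketone group. In the drawn chain C3 and C5 are joined by the methylene carbon and the unlabelled imine carbon. The product is `[H]/N=C(/CC#N)C(C)O`, with labels `[H]/N=C(/C[C:3]#[N:9])[CH:5](C)[OH:7]`. In it Ha stands on C5 and the former H9 on O7. C5-O7 drops to a single bond, and the ketone has become a secondary alcohol carrying the methyl group. C3 and N9 bear no hydrogen and are drawn with a triple bond between them, a cyano group on the methylene carbon. The unlabelled imine in the middle of the chain is drawn alike on both sides of this step, and the product is an open chain like the reactant. In plain terms, the aldimine is dehydrogenated to a nitrile and the ketone takes up the two hydrogens, all inside one molecule.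

The computed cost of this hydrogen transfer is a barrier of 71.8 kcal/mol for step 2. With it comes a reaction energy of -5.1 kcal/mol for step 2. The ring of six reacting atoms has 1.39 Å for C3-Ha and 1.15 Å for N9-H9 and 1.32 Å for C5-Ha and 1.49 Å for O7-H9 at the saddle point of step 2. How much of each bond is there in this picture? The two bonds that break have a bond order of 0.41 for C3-Ha and a bond order of 0.62 for N9-H9. The two that form have a bond order of 0.48 for C5-Ha and a bond order of 0.26 for O7-H9. The two heavy-atom bonds of the ring show a bond order of 1.35 for C5-O7 and a bond order of 2.26 for C3-N9.

All three structures are now drawn, and the two steps can be laid end to end. This chain is our joining of separate entries of the data set: one entry's product is the next entry's reactant, and its energies in the two entries agree within 0.05 kcal/mol. Whether a molecule would take this road is not something that the numbers say.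

The barriers come up next, each step beside its neighbour. The largest barrier is step 1's, 82.5 kcal/mol; the largest rise, 82.7 kcal/mol, runs from the starting molecule to step 2's saddle point: judged by electronic energy, no step of this chain is called the slowest. For the molecule in the middle, the way on from the product of step 1, 71.8 kcal/mol to get over step 2's saddle point, is higher than the way back, 71.6 kcal/mol to get over step 1's. For the bookkeeping, step 2's barrier, 71.8 kcal/mol, is counted from the product of step 1, which lies 10.9 kcal/mol above the starting molecule: so the saddle point of step 2 lies 82.7 kcal/mol above the starting molecule.

What remains concerns this road as a whole: its top, its rise and where it stops. The highest point of this chain is the saddle point of step 2, 82.7 kcal/mol above the starting molecule. The largest rise from a point of this chain to a later saddle point is 82.7 kcal/mol, from the starting molecule to the saddle point of step 2. This chain ends 5.8 kcal/mol above the starting molecule.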